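We put the step on the board: `[Au+:5]<-1(<-[P:4](c2ccccc2)(c2ccccc2)c2ccccc2)<-[C:2](#[C:3]1C)c1c(ccc(-c2cc(-c3cc(OC)c(OC)cc3)n[nH]2)c1)[NH2:1]>>[Au:5]([C:2]1=[C:3]([NH2+:1]c2ccc(cc21)-c1[nH]nc(-c2cc(OC)c(cc2)OC)c1)C)<-[P:4](c1ccccc1)(c1ccccc1)c1ccccc1`. As the drawing has it, C3-N1 forms while Au5-C3 breaks. What happens here is the closure of a five-membered ring by a neighbouring heteroatom on a gold-bound alkyne. Arrows in the drawing mark ligand atoms that lend electrons to the metal, and neighbouring carbons with arrows are held side-on as one unit. Behind both geometries and energies stands the neural network potential OrbMol v2. At the start Au5 carries triphenylphosphine, alongside the alkyne C2-C3, with a methyl group on C3 and a benzene ring on C2. That ring carries the amino nitrogen N1 on the carbon next to the alkyne, and further out a pyrazole bearing a dimethoxyphenyl group. In the end structure, N1, C3, C2 and the benzene carbons between them make up the new ring, N1 keeps its hydrogens and takes a positive charge, and gold stays on C2 with its phosphine. This is a single step of the cycle, from a complex taken as already formed. The system is a cation with one charge, taken without a counterion.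

The forecaster saw the structures, the type of step, the method and a remark on the start, and no number. The forecaster took the phosphine as a strong donor that kept gold soft, leaving the alkyne only mildly activated. It judged the ring closure awkward, for the rigid axis from ring to alkyne had to bend before N1 could reach C3, and the aniline nitrogen was a fairly weak nucleophile. The electron-rich aryl group seemed to work slightly against the step, favouring positive charge on C2 while the attack needed gold to slip toward C2 and away from C3. The forecaster reasoned that the methyl group helped little and that the distant pyrazole and dimethoxyphenyl groups only spread charge, and it expected a barrier of middling size. The product gained a strong bond from gold to a vinyl carbon and, the forecaster mistakenly thought, an aromatic ring (the new ring is not aromatic, as its nitrogen has no lone pair), yet N1 ended as a localised ammonium centre with nothing around it for support, so the forecaster looked for only a modest release of energy. With the ring constraining the approach, it placed the saddle point fairly advanced, with gold already well slipped toward C2.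

Now we walk the atoms along the path. At the top of the barrier C3-N1 is 2.33 Å, in the final form 1.53 Å. At the top of the barrier Au5-C3 is 2.93 Å; it is 2.30 Å in the starting form and 3.17 Å in the final form. Au5-C2 runs from 2.27 Å through 2.12 Å at the top of the barrier to 2.07 Å. C2-C3 is 1.23 Å in the starting form, 1.26 Å at the top of the barrier and 1.33 Å in the final form. The angle Au5-C2-C3 moves from 76° in the starting form to 119° at the top of the barrier and to 136° in the final form. At the top of the barrier the angle P4-Au5-C2 is 159°, in the final form 166°. We turn to the energies. OrbMol v2 approximates ωB97M-V/def2-TZVPD; a small network trained at this level on like steps corrected the electronic energies. The electronic energies hold no zero-point energy. Values are gas-phase electronic energy, measured from the starting form. We find a barrier that comes to 16.4 kcal/mol. The barrier rests on a single starting conformer. The second minimum sits 3.1 kcal/mol below the first.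

Now we set the forecast beside these figures. The forecast of 17.0 kcal/mol for the barrier came out 0.6 kcal/mol too high. The forecast of -6.0 kcal/mol for the end minus the start proved 2.9 kcal/mol too low. The forecast of 2.05 Å for C3-N1 at the saddle came out 0.28 Å too short. The guess of 2.75 Å for Au5-C3 at the saddle point turned out 0.18 Å too short.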